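In `C[C:1]#[N+:5][CH-:2]/[C:9](C1CCC1)=[N:8]/C>>C[c:1]1[n:5][cH:2][c:9](C2CCC2)[n:8]1C` no bond has to be broken outright and one bond has to be made, C1-N8, while C1-N5, C2-C9 and C9-N8 change their order. The step drawn here, read from left to right, is a ring closure of a C-imidoyl nitrile ylide to an imidazole. The reactant is an open chain in which C1, N5, C2, C9 and N8 are joined in that sequence. C1 stands at one end of this chain, carries a methyl group and is joined to N5 by a triple bond. N5 bears the formal positive charge and has two neighbours, C1 and C2. C2 bears one hydrogen and the formal negative charge, which leaves the molecule as a whole neutral. C9 is joined to C2 by a single bond and to N8 by a double bond, and it carries a cyclobutyl group. N8 stands at the other end of the chain, carries a methyl group and has no formal charge. The two ends of the chain, C1 and N8, are the atoms joined by the new bond. C1-N8 closes a five-membered ring of C1, N5, C2, C9 and N8. With the double bonds of the product written out, C1-N5 drops to a double bond, C2-C9 rises to a double bond and C9-N8 drops to a single bond. The formal charges on N5 and C2 are gone, and the product is a neutral imidazole. In it C1 bears its methyl group between the ring nitrogens N5 and N8, and N8 bears its methyl group as a third substituent. C2 keeps its hydrogen and C9 its cyclobutyl group. Both barriers are electronic energies in the gas phase, counted from the reactant at its lowest located minimum, on geometries from B3LYP-D3(BJ)/def2-SVP. 1.2 kcal/mol at B3LYP-D3(BJ)/def2-SVP, 0.9 kcal/mol at ωB97M-V/def2-TZVP: this step's barrier moves by -0.3 kcal/mol between the two. Eight of ten of the 42 steps of its class computed alike show a move between -0.9 kcal/mol and +1.0 kcal/mol, with a median of -0.5 kcal/mol: this step lies inside that span. Between B3LYP-D3(BJ)/def2-SVP and ωB97M-V/def2-TZVP the class's median move is small, -0.5 kcal/mol: on a next step of this class computed alike it is the allowance that counts: 1.5 kcal/mol around the barrier at B3LYP-D3(BJ)/def2-SVP with the median added, as in eight of ten or more of these steps. This step's own sum, 0.7 kcal/mol, misses its barrier at ωB97M-V/def2-TZVP by 0.2 kcal/mol: within the allowance; with nothing added the two barriers lie 0.3 kcal/mol apart; this step is one of the 42 steps counted.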